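Two alkynes that share one partner make up this pair. In `C[C:2]#[C:5]c1ccc(C#N)cc1` a 4-cyanophenyl ring sits directly on C5, and in `C[C:2]#[C:5]Cc1ccccc1` a benzyl group sits there, with a methylene between the phenyl ring and C5. C2 carries a methyl group in both alkynes. The partner is `[CH:3]#[N+:1][NH-:8]`, a nitrile imine with one hydrogen on C3 and one on N8. For the 4-cyanophenyl member the reaction as drawn is `[CH:3]#[N+:1][NH-:8].C[C:2]#[C:5]c1ccc(C#N)cc1>>C[c:2]1[cH:3][n:1][nH:8][c:5]1-c1ccc(C#N)cc1`. C3-C2 forms and N8-C5 forms, and a ring of five atoms closes. C3-N1 and C2-C5, each drawn triple at the start, end up as bonds of that ring. The one change stands directly on C5, a carbon atom of the triple bond.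

The forecaster reasoned that the highest occupied orbital of the dipole would donate into the empty orbital of the alkyne. It thought that the 4-cyanophenyl ring would be conjugated with the triple bond and that the cyano group would pull electron density away, lowering that empty orbital. The methylene of the benzyl member should insulate its phenyl ring from the triple bond. Such an alkyne should act as a dialkyl alkyne and should be a poorer partner for the dipole. The forecaster concluded that the 4-cyanophenyl member would have the lower barrier and that the margin would be typical of conjugation plus an electron-withdrawing para substituent.

Unless something else is named, barriers are counted from the complex of the two partners and given in electronic energy, in the gas phase, at ωB97M-V/def2-TZVP//B3LYP-D3(BJ)/def2-SVP. The blind forecast that the 4-cyanophenyl member would have the lower barrier holds: the barrier in electronic energy above the complex of the two partners at ωB97M-V/def2-TZVP//B3LYP-D3(BJ)/def2-SVP in the gas phase for the benzyl member, 16.5 kcal/mol, is higher than that for the 4-cyanophenyl member, 14.3 kcal/mol. As for the size of the gap, the blind forecast of 3.0 kcal/mol for the gap by which the 4-cyanophenyl member would lie below the other, both barriers taken in electronic energy above the complex of the two partners at ωB97M-V/def2-TZVP//B3LYP-D3(BJ)/def2-SVP in the gas phase, came out 0.8 kcal/mol too large, which counts as a hit. In the calculation, the barrier in electronic energy above the complex of the two partners at ωB97M-V/def2-TZVP//B3LYP-D3(BJ)/def2-SVP in the gas phase of the 4-cyanophenyl member lies 2.2 kcal/mol below that of the benzyl member.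

The varied group stands on C5. The bond to look at in each transition state is N8-C5, the one that forms at that atom. N8-C5 at the transition state of the 4-cyanophenyl member, 2.50 Å, is longer than that bond at the transition state of the benzyl member, 2.43 Å. Both forming bonds appear in the optimised structures, with C3-C2 at 2.27 Å and N8-C5 at 2.50 Å at the transition state of the 4-cyanophenyl member and C3-C2 at 2.30 Å and N8-C5 at 2.43 Å at the transition state of the benzyl member. The bond orders are of Wiberg's kind, in the IAO basis, at B3LYP-D3(BJ)/def2-SVP. The two members are about the same in the C3-C2 distance and the mean share of their change in bond order that the two forming bonds have made, all at the transition state. Within the benzyl member, at the transition state of the benzyl member, C3-C2 and N8-C5 are about equally far along. The evenness of the two forming bonds comes next: the synchronicity at the transition state of the benzyl member, 0.91, is larger than that at the transition state of the 4-cyanophenyl member, 0.83. Along the path, the transition state is early in both members. For the products, the reaction energy in electronic energy between the minima at the two ends of the path at ωB97M-V/def2-TZVP//B3LYP-D3(BJ)/def2-SVP in the gas phase for the benzyl member, -102.7 kcal/mol, and that for the 4-cyanophenyl member, -103.5 kcal/mol, are about the same.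

Does the N8-C5 distance at the transition state go along with the barrier in this pair?

In this pair the lower barrier in electronic energy above the complex of the two partners at ωB97M-V/def2-TZVP//B3LYP-D3(BJ)/def2-SVP in the gas phase goes with the longer N8-C5 distance at the transition state.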